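`Cl[C:8]([CH:1]=[C:6]=[O:4])=[O:2].[CH2:9]=[O:10]>>Cl[C:8]1=[CH:1][C:6](=[O:4])[O:10][CH2:9][O:2]1`

`Cl[C:8]([CH:1]=[C:6]=[O:4])=[O:2].FC(F)(F)[CH:9]=[O:10]>>FC(F)(F)[C@@H:9]1[O:2][C:8](Cl)=[CH:1][C:6](=[O:4])[O:10]1`

Read from left to right, both reactions drawn here are of one class: each is a [4+2] cycloaddition of an alpha-oxoketene with a carbonyl compound to a 1,3-dioxin-4-one.

The single change between the two structures lies on C9 of the carbonyl partner: the hydrogen member has a hydrogen there, and the trifluoromethyl member has a trifluoromethyl group in its place. The hydrogen member's partner is formaldehyde, with two hydrogens on C9, and the trifluoromethyl member's is trifluoroacetaldehyde, with one hydrogen and the trifluoromethyl group on C9. In each partner C9 is double-bonded to O10. The other molecule, the alpha-oxoketene, is common to both members: C8 bears a chlorine atom, is double-bonded to O2 and is joined to C1, while C1 carries one hydrogen and is double-bonded to the ketene carbon C6, which is double-bonded to O4. In both reactions two bonds form, O2-C9 and C6-O10, and none breaks. C9-O10 drops to a single bond, O2-C8 drops to a single bond, C1-C6 drops to a single bond, and C8-C1 rises to a double bond. The changed group stands directly on a reacting atom, C9, which gains the new bond to O2. Each product is a six-membered ring of O2, C8, C1, C6, O10 and C9, with the chlorine atom on C8 and O4 as a carbonyl oxygen on C6. In the hydrogen member's product C9 is a methylene carbon; in the trifluoromethyl member's it bears one hydrogen and the trifluoromethyl group and is a stereocentre.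

At 1.0 kcal/mol or less a gap counts as too close to call; the barriers are given in electronic energy, in the gas phase; each structure is the one optimised at B3LYP-D3(BJ)/def2-SVP, whatever the level of its energy; for either member a barrier is the height above the separated molecules.

At M06-2X/def2-TZVP the barrier is 5.9 kcal/mol for the hydrogen member and 7.2 kcal/mol for the trifluoromethyl member: the hydrogen member has the lower barrier, by 1.3 kcal/mol.

At ωB97M-V/def2-TZVP one finds a barrier of 5.1 kcal/mol for the hydrogen member and of 6.4 kcal/mol for the trifluoromethyl member; the hydrogen member's is the lower by 1.3 kcal/mol.

With the change of level the hydrogen member's barrier moves by -0.8 kcal/mol and the trifluoromethyl member's by -0.8 kcal/mol; the gap, the trifluoromethyl member's barrier less the hydrogen member's, stays at +1.3 kcal/mol: unchanged to the tenth.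

Over 628 counted pairs, made of 377 reactions of this class, the same change of level moves a barrier by 1.3 kcal/mol in the median and a pair's gap by 0.3 kcal/mol, sizes without sign; eight of ten gaps move by 0.6 kcal/mol or less; where the gap is called at M06-2X/def2-TZVP, in 302 pairs, the order holds at ωB97M-V/def2-TZVP in 245, turns in none and is too close to call in 57; this pair is one of those counted.

Where a further pair of the class comes in, the gap at ωB97M-V/def2-TZVP is usually found within 0.6 kcal/mol of the gap at M06-2X/def2-TZVP; a single barrier is another matter: its median move, 1.3 kcal/mol, is at least twice the gap's, 0.3 kcal/mol; how true either level is lies outside these numbers.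

With 0.0 kcal/mol, the move of this pair's gap lies within the allowance of 0.6 kcal/mol; and the order stands: the lower barrier is the hydrogen member's at M06-2X/def2-TZVP and at ωB97M-V/def2-TZVP.

How often such an estimate holds was counted on some computed cases of the class; for further cases it may hold less often.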